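`Clc1ccccc1C[C:5]#[CH:9].C1CO[BH:8]O1`

Which bonds have to be made and which broken here: C9-B8, C5-H8, B8-H8? You can read the answer off the reaction as drawn: `Clc1ccccc1C[C:5]#[CH:9].C1CO[BH:8]O1>>Clc1ccccc1C/[CH:5]=[CH:9]/[B:8]1OCCO1`. As drawn, from left to right, this step is a hydroboration of an alkyne by a free monomeric borane, boron and hydrogen adding to one side over four centres.

What do you have on the left? One molecule is a benzene ring with a chlorine on one ring carbon and a methylene carbon on the neighbouring ring carbon. That methylene carbon is bonded to C5, and C5 is joined by a triple bond to C9, the end of the chain, which carries one hydrogen. The partner is a five-membered ring: one boron, two oxygens, two methylene carbons. The oxygens flank the boron, and the two methylene carbons are bonded to each other. That boron is B8, and beside its two ring oxygens it holds one hydrogen, H8.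

What stands on the right? One molecule. C9-B8 is the new bond at the end of the chain, and C9 now holds the boron ring and its own hydrogen. B8-H8 is lost and C5-H8 forms, and C5 now carries the methylene carbon and the former H8. C9-C5 is drawn triple on the left and double on the right. How do the groups stand on that double bond? As drawn, B8 and the methylene carbon lie on opposite sides of it, with H8 on the same side as B8. B8 has three bonds on the right as well: two to its ring oxygens and one to C9.

The comparison is of electronic energies in the gas phase; both levels are run on one set of geometries, from B3LYP-D3(BJ)/def2-SVP; reaction energies are differences between the separate, relaxed molecules of the two sides. At M06-2X/def2-TZVP this step's reaction energy is -46.7 kcal/mol; at ωB97M-V/def2-TZVP it is -49.0 kcal/mol; the shift is -2.3 kcal/mol. In this class, with 155 steps counted, the shift has a median of -1.9 kcal/mol, eight of ten from -2.3 kcal/mol to -1.5 kcal/mol; this step is among those counted and lies at the lower end of that span. On a further step of the class, the class's rule gives that step's reaction energy at ωB97M-V/def2-TZVP as the one at M06-2X/def2-TZVP less 1.9 kcal/mol, give or take 0.4 kcal/mol, that span's farthest reach from its median; the margin tells how well the one level can stand in for the other in this class, not how accurate either is. Applied to this step, the rule turns -46.7 kcal/mol into -48.6 kcal/mol (less 1.9 kcal/mol), where ωB97M-V/def2-TZVP gives -49.0 kcal/mol; the difference, 0.4 kcal/mol, is inside the margin; if the 1.9 kcal/mol is left out, the gap comes to 2.3 kcal/mol.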